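The case is drawn as `FC(F)(F)[C:6](=[CH:3]/[CH3:4])/[CH:9]=[CH:1]/F>>FC(F)(F)/[C:6]([CH:3]=[CH2:4])=[CH:9]/[CH2:1]F`. Read from the left, C4 is a methyl carbon that bears the hydrogen H4, and it is joined to C3. C3 is doubly bonded to C6, the carbon that carries the trifluoromethyl group. C6 is joined to C9, and C9 is doubly bonded to C1, the carbon that bears the fluorine. On the right of the arrow, C1 bears both the fluorine and the former H4. The H4-C1 bond forms and the H4-C4 bond breaks. C4-C3 rises to a double bond, and so does C6-C9. C3-C6 drops to a single bond, and so does C9-C1.

As drawn, from left to right, this step is a [1,5]-sigmatropic hydrogen shift.

From the structures one would expect H4 to sit roughly midway between C4 and C1, and the forecaster reasoned that the two bonds to H4 would change together. The forecaster argued that neither the trifluoromethyl group nor the fluorine would upset that balance strongly. With little driving force expected, the transition state should sit centrally, and the path should run in a single stage. The forecaster reasoned that the barrier would come from bringing C4 and C1 together and from moving H4 out of a strong carbon-hydrogen bond. The forecaster expected the fluorine on C1 to raise the barrier slightly.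

Two conventions apply to the discussion of the path. Unless the sentence names something else, read every energy as electronic energy at B3LYP-D3(BJ)/def2-SVP in the gas phase and every barrier as measured from the minimum at the reactant end of the path. In the same way, by bond order is meant the Wiberg bond order in the IAO basis, by charge the IAO charge.

The atoms to watch along the path are H4, C4 and C1. 5% into the stretch of the path in which the bonds change, the electronic energy at B3LYP-D3(BJ)/def2-SVP in the gas phase stands at 16.3 kcal/mol above the minimum at the reactant end of the path; H4-C1 is 2.00 Å long (bond order 0.05), H4-C4 is 1.11 Å long (0.89).

Where does the transition state lie? The transition state lies at 53% of the stretch of the path in which the bonds change. The blind forecast that the transition state would be central holds: the two forming and breaking bonds have made 51% of their change in bond order at the transition state, on average: by that measure (under 40% early, over 60% late) it is central; where it lies on the way, in per cent of the stretch, is another measure.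

Do the two bonds to H4 change in step, or one after the other? H4-C4 is half changed at 51% of the stretch of the path in which the bonds change, and H4-C1 is half changed at 53% of that stretch. The blind forecast that the two bonds would change together along the path is left without a verdict here. For the profile as a whole, the forecast that the path would run in one stage holds: the path runs in one stage.

How high is the climb? The calculation gives a barrier that comes to 38.0 kcal/mol in electronic energy above the minimum at the reactant end of the path at ωB97M-V/def2-TZVP//B3LYP-D3(BJ)/def2-SVP in the gas phase. Beside it stands a barrier that comes to 34.4 kcal/mol in electronic energy above the minimum at the reactant end of the path at B3LYP-D3(BJ)/def2-SVP in the gas phase. The blind forecast of 36.0 kcal/mol for the barrier in electronic energy above the minimum at the reactant end of the path at B3LYP-D3(BJ)/def2-SVP in the gas phase turned out 1.6 kcal/mol too high, which counts as a hit.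

Beyond the transition state, the atoms to watch are again H4, C1 and C4. 93% into the stretch of the path in which the bonds change, the electronic energy at B3LYP-D3(BJ)/def2-SVP in the gas phase stands at 18.5 kcal/mol above the minimum at the reactant end of the path; H4-C1 is 1.11 Å long (bond order 0.86), H4-C4 is 1.93 Å long (0.06).

The path goes on beyond the point at 93% of that stretch: the energy there is still 13.5 kcal/mol above the minimum at the product end of the path. The step as a whole carries a reaction energy of 5.0 kcal/mol in electronic energy between the minima at the two ends of the path at B3LYP-D3(BJ)/def2-SVP in the gas phase.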